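How high is the barrier when this amide turns about its central bond? Start with the drawing: `Cc1cc(C)c2nc[c:1]([C:4](=[O:5])[N:6]([c:2]3ccccc3)[CH2:3]C)c(O)c2c1`. It is a quinoline ring with methyl groups on its outer ring and a hydroxyl on the ring carbon beside C1. C1 carries the carbonyl carbon C4, and C4 is bonded to O5 and to N6. N6 holds a phenyl ring through C2 and an ethyl group through C3. The moving part is C4-N6. The step is a turn around the carbon-nitrogen bond in an N-aryl amide. A forecast was written from the drawing alone, and the calculation came afterwards. The neural network potential OrbMol v2 supplied both energies and geometries.

The forecaster began at the axis, a tertiary amide bond with partial double-bond character, and placed the saddle where the nitrogen lone pair stood roughly perpendicular to the carbonyl system and N6 had pyramidalized. Resonance looked already weakened, because the lone pair also leaked into the phenyl ring and the crowded acyl group was twisted. The hydroxyl beside C1 donated a hydrogen bond to O5, which favoured the planar amide and, being worth less at the saddle, pushed the barrier up a little, while the link between the quinoline ring and C4 offset some of that. In the starting form the phenyl sat beside O5 and the ethyl faced the quinoline, a layout the forecaster thought such amides disliked, as the electron cloud of the twisted ring repelled the lone pairs of the oxygen. The end form, with the phenyl opposite the oxygen and tilted against the quinoline for some dispersive contact, looked somewhat lower. Starting from the less stable form trimmed the barrier a little, and the forecaster settled on a moderate figure for anilide rotation in the gas phase. At the saddle the axis was pictured stretching to almost a single bond.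

Now the calculation, taking the groups on N6 first. In the form it leaves C2 stands on the side of O5, and in the form it reaches C3 does. The dihedral angle O5-C4-N6-C3 is about 145° in the form it leaves, 76° in the transition state and about 5° in the form it reaches. The torsion O5-C4-N6-C2 reads -75° at the saddle point, against about -15° in the form it leaves and about -155° in the form it reaches. The group joined through N6-C2 turns as well, and C4-C1 turns as well on the way. At the transition state C2 and C3 straddle the carbonyl plane and lean toward O5. Only one of the two ways over the top was followed. Next come the bonds themselves. C4-N6 stands at 1.43 Å at the transition state, against 1.37 Å in the form it leaves and 1.36 Å in the form it reaches. For the axis at the saddle point the forecast was 1.44 Å, 0.01 Å too long. The sum of the three bond angles at N6 reads about 355° in the transition state, against 357° in the form it leaves and 357° in the form it reaches. C4-O5 measures 1.22 Å in the transition state, against 1.23 Å in the form it leaves and 1.24 Å in the form it reaches. C4-C1 moves from 1.48 Å through 1.45 Å at the transition state to 1.48 Å. The potential was fitted to ωB97M-V/def2-TZVPD. Now the energies. Gas-phase electronic energy is meant, counted from the starting form. The step climbs a 6.2 kcal/mol barrier. The path began from a single starting conformer. For the barrier the forecast came to 13.5 kcal/mol, 7.3 kcal/mol too high. The same saddle costs 12.3 kcal/mol for the reverse step. The step ends 6.1 kcal/mol below its start. The guess for end minus start, -2.0 kcal/mol, lay 4.1 kcal/mol too high.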